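In this case the forecaster saw the structures and the bonds that change, and it saw no number of any calculation. The step as drawn is `C[CH:9]([CH3:5])[S@+:6](C)[CH-:8]C#N>>C[CH:9]=[CH2:5].C[S:6][CH2:8]C#N`. As drawn, from left to right, this step is an alpha',beta elimination of a free sulfonium ylide over five centres, the ylide carbon taking the beta hydrogen, giving an alkene and a sulfide. In the reactant S6 carries the formal positive charge and is bonded to a methyl group, to C9 and to C8. C8 carries the formal negative charge and the cyano group. C9 bears a methyl group and C5, and C5 bears H5. Across the step H5-C8 forms, H5-C5 breaks, C9-S6 breaks, and C5-C9 rises to a double bond.

From these structures one would expect C8 to act as an internal base that pulls H5 off C5. The forecaster reasoned that the cyano group would make that base weaker and would raise the barrier. It also expected C9-S6 to be a weak bond whose breaking would be aided by the developing double bond. The forecaster judged that these influences would balance at a single value for the barrier. It pictured H5 in transit at the saddle point, with H5-C8 stretched beyond a normal carbon-hydrogen distance. It expected C9-S6 to be clearly lengthened and still unbroken there. The forecaster concluded that the transition state would be central because the carbanion would have to pull hard and C9-S6 would have to stretch before alkene character appeared.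

The calculation locates a saddle point with a single imaginary frequency of 627i cm-1. Of the stretching of the three forming and breaking bonds in the imaginary mode, H5-C8 makes up 65%, and of the stretching of the three forming and breaking bonds in the imaginary mode, C9-S6 makes up 3%. The same structure has an angle H5-C5-C9-S6 of 5° at the transition state.

Turning to the energies, unless something else is named, barriers are counted from the reactant at its lowest located minimum and given in electronic energy, in the gas phase, at M06-2X/def2-TZVP//B3LYP-D3(BJ)/def2-SVP. Between the two sides of the step lies a reaction energy of -10.6 kcal/mol between the separate, relaxed molecules of the two sides, in electronic energy at M06-2X/def2-TZVP//B3LYP-D3(BJ)/def2-SVP in the gas phase. For the climb to the saddle point the calculation gives a barrier of 26.9 kcal/mol above the reactant at its lowest located minimum, in electronic energy at M06-2X/def2-TZVP//B3LYP-D3(BJ)/def2-SVP in the gas phase. The blind forecast of 27.0 kcal/mol for the barrier in electronic energy above the reactant at its lowest located minimum at M06-2X/def2-TZVP//B3LYP-D3(BJ)/def2-SVP in the gas phase lies 0.1 kcal/mol over the calculated value and counts as a hit.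

Next come the distances around the moving hydrogen. The path ends with H5-C8 at 1.10 Å at the product end of the path, and the saddle point has H5-C8 at 1.59 Å at the transition state. The forecast of 1.40 Å for H5-C8 is 0.19 Å shorter than the calculated value. On the other side of H5 the path begins with H5-C5 at 1.10 Å at the reactant end of the path, and the saddle point has H5-C5 at 1.26 Å at the transition state. H5-C8 at the transition state, 1.59 Å, is longer than H5-C5, 1.26 Å. The bond to sulfur begins with C9-S6 at 1.89 Å at the reactant end of the path, and the saddle point has C9-S6 at 2.48 Å at the transition state. The forecast of 2.35 Å for C9-S6 is 0.13 Å shorter than the calculated value and counts as a hit.

Distances alone leave open how far each bond has travelled, and for that question bond orders are Wiberg bond orders in the IAO basis and charges are IAO charges, at B3LYP-D3(BJ)/def2-SVP. The optimised structure has a bond order of 0.30 for H5-C8 at the transition state, a bond order of 0.61 for H5-C5 and a bond order of 0.35 for C9-S6. The carbon-carbon bond of the alkene stands at a bond order of 1.32 for C5-C9. The bond order of H5-C5 at the transition state, 0.61, is larger than that of C9-S6, 0.35. The sulfur atom begins with a charge of 0.73 e on S6 at the reactant end of the path, and the saddle point has a charge of 0.37 e on S6 at the transition state. The ylide carbon begins with a charge of -0.64 e on C8 at the reactant end of the path, and the saddle point has a charge of -0.47 e on C8 at the transition state.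

As for progress, H5-C8 stands at 33% of its change in bond order, and H5-C5 stands at 36% of its change in bond order. On the sulfur side, C9-S6 stands at 57% of its change in bond order. At the transition state, H5-C8 is less advanced than C9-S6, and at the transition state, H5-C5 is less advanced than C9-S6. For the two bonds to the hydrogen, H5-C5 and H5-C8 are about equally far along at the transition state. On average the three forming and breaking bonds stand at 42% of their change in bond order at the transition state, and the same structure has a synchronicity of 0.82 at the transition state. Along the path the bonds change in one stage. The blind forecast that the transition state would be central holds: the saddle point is central.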